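`c1cc(c(nc1)Cl)NC(=O)C[S:4][c:7]1nc[n:2][n:5]1-[c:8]1[c:9](cc(c[cH:3]1)Cl)[Cl:1]`

Look first at what sits on the ends of N5-C8: a triazole ring at N5 and a benzene ring at C8, in this molecule:

`c1cc(c(nc1)Cl)NC(=O)C[S:4][c:7]1nc[n:2][n:5]1-[c:8]1[c:9](cc(c[cH:3]1)Cl)[Cl:1]`

Behind both geometries and energies stands OrbMol v2, which is a neural network potential. Of the four atoms beside the axis, C7 bears a sulfur substituent, N2 is bare, C9 bears a chlorine and C3 bears a hydrogen. Follow the chain out from S4 and you pass a methylene carbon, a carbonyl and an amide nitrogen, and you arrive at a pyridine ring with a chlorine of its own, on the carbon beside the ring nitrogen. A further chlorine stands on the benzene ring, across from C8. That whole chain rides along with the triazole ring, and no bond is made or broken anywhere in this step; start and end are drawn alike.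

What moves here? The step is a rotation around the bond linking two aromatic rings, by way of the flat form. Which atoms meet on the way through? In the flat form C7 lines up with C3, and N2 with C9. The drawing hands you the atoms and leaves the angles open. How far must the rings swing? At the saddle point the twist of one ring against the other comes to 1°; it is about 70° before the turn and about 75° after the turn. The torsion C7-N5-C8-C9 is -179° at the transition state. The potential imitates ωB97M-V with def2-TZVPD.

Now keep your eye on the two meeting places, and take the sulfur side first. Where C7 passes C3, the nearest approach is S4···H3 at 2.27 Å. Then turn to the chlorine side. Where N2 passes C9, N2···Cl1 closes to 2.83 Å at the saddle point. Does the frame around the axis give way? The angle N5-C8-C9 reads 124° at the saddle, against 121° before the turn and 121° after the turn. N5-C8 passes from 1.42 Å before the turn to 1.43 Å at the saddle point and to 1.42 Å after the turn.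

What does the passage cost you?

The measure is gas-phase electronic energy, from the starting minimum, if nothing else is said. The bill reads a climb of 11.1 kcal/mol in electronic energy to the saddle point, and beside it you can write 12.0 kcal/mol as the free energy of activation at 298 K (Grimme's treatment of low modes). One initial conformer stands behind the barrier. And where does the molecule finish? The end lies at 0.4 kcal/mol in electronic energy against the start, which counts as level. In free energy at 298 K, the end minus the start is 0.6 kcal/mol. Only this passage was computed, not the one that brings C7 past C9.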